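`O=c1o[cH:1][c:2](C(F)(F)F)[cH:9][cH:3]1.[CH:6]#[CH:5]>>O=C1O[C@@H:1]2[C:2](C(F)(F)F)=[CH:9][C@H:3]1[CH:6]=[CH:5]2`

`O=c1o[cH:1][c:2](C(F)(F)F)[cH:9][cH:3]1.CO[C:6]#[CH:5]>>CO[C:6]1=[CH:5][C@@H:1]2OC(=O)[C@H:3]1[CH:9]=[C:2]2C(F)(F)F`

The two reactions drawn here belong to one class: read from left to right, each is a Diels-Alder reaction of a 2-pyrone with an alkyne.

The single change between the two structures lies on C6 of the alkyne: the hydrogen member carries a hydrogen atom there, the methoxy member a methoxy group, joined to C6 through its oxygen. That group sits directly on an atom that gains a bond. C5, the other alkyne carbon, bears a hydrogen atom in both members. The partner of the alkyne is the same molecule in both: a pyrone, a six-membered ring with one ring oxygen and a carbonyl carbon bonded to that oxygen. In this ring C1 bears a hydrogen atom and stands next to the ring oxygen, C2 carries a trifluoromethyl group, C9 bears a hydrogen atom, and C3 bears a hydrogen atom and closes the ring at the carbonyl carbon. In both members two bonds form, C3-C6 and C1-C5, and no bond breaks. C9-C2 rises to a double bond, C3-C9 and C2-C1 each drop to a single bond, and C6-C5, a triple bond in the alkyne, becomes a double bond. Each product is a bridged bicyclic lactone with bridgeheads C1 and C3, joined by three bridges: the ring oxygen with the carbonyl carbon, C2 with C9, and C6 with C5. The product of the methoxy member keeps its methoxy group on C6.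

One set of geometries, from B3LYP-D3(BJ)/def2-SVP, serves both levels; the zero of both barriers is the separated molecules; gaps of 1.0 kcal/mol or less are left uncalled; the numbers compared are electronic energies in the gas phase. At B3LYP-D3(BJ)/def2-SVP the barrier is 18.4 kcal/mol for the hydrogen member and 14.8 kcal/mol for the methoxy member; the methoxy member's is the lower by 3.6 kcal/mol. For the hydrogen member the barrier at ωB97M-V/def2-TZVP is 22.6 kcal/mol, for the methoxy member it is 21.6 kcal/mol: the two lie 1.0 kcal/mol apart, too close to call. With the change of level the hydrogen member's barrier moves by +4.2 kcal/mol and the methoxy member's by +6.8 kcal/mol; the gap, the methoxy member's barrier less the hydrogen member's, goes from -3.6 kcal/mol to -1.0 kcal/mol: a move of 2.6 kcal/mol. Over 533 counted pairs, made of 315 reactions of this class, 4.6 kcal/mol is the median size of a barrier's move and 0.6 kcal/mol that of a gap's; eight of ten gaps move by 1.4 kcal/mol or less; where the gap is called at B3LYP-D3(BJ)/def2-SVP, in 344 pairs, the order holds at ωB97M-V/def2-TZVP in 251, turns in 14 and is too close to call in 79; this pair is one of those counted. With a further pair of the class in view, take the gap at B3LYP-D3(BJ)/def2-SVP as the estimate of the gap at ωB97M-V/def2-TZVP, usually to within 1.4 kcal/mol; a barrier by itself moves by 4.6 kcal/mol in the median, at least twice as far as a gap (0.6 kcal/mol); how true either level is lies outside these numbers. The gap of this pair moves by 2.6 kcal/mol, which lies beyond the 1.4 kcal/mol of eight in ten; the pair's order, called at B3LYP-D3(BJ)/def2-SVP, comes too close to call at ωB97M-V/def2-TZVP.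

How often such an estimate holds was counted on some computed cases of the class; for further cases it may hold less often.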